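`O=[S:3]1(=O)[CH2:7][CH:1]=[CH:5][CH:4]=[C:2](C(F)(F)F)[CH2:9]1`

The sulfonyl sulfur S3 carries two oxygen atoms and sits in a seven-membered ring between two methylene carbons, C7 and C9. C7 is bonded to C1, and a double bond joins C1 to C5. C9 is bonded to C2, which bears the trifluoromethyl group and is joined to C4 by a second double bond. A single bond links C5 to C4, so the two ring double bonds are conjugated. The step as drawn is `O=[S:3]1(=O)[CH2:7][CH:1]=[CH:5][CH:4]=[C:2](C(F)(F)F)[CH2:9]1>>O=[S:3]=O.FC(F)(F)[C:2](/[CH:4]=[CH:5]\[CH:1]=[CH2:7])=[CH2:9]`. The step drawn here, read from left to right, is a cheletropic loss of sulfur dioxide from a 2,7-dihydrothiepine 1,1-dioxide to a hexa-1,3,5-triene whose middle double bond is cis along the chain. Two bonds break, C7-S3 and C9-S3, and S3 leaves with both its oxygen atoms. C7-C1 rises to a double bond, and so does C2-C9. C5-C4 rises to a double bond as well. C1-C5 drops to a single bond, and C4-C2 drops to a single bond.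

The forecaster reasoned that the bonds to the sulfonyl sulfur were weak and allylic, and it expected a moderate barrier. It argued that the trifluoromethyl group would polarise the region around C2 and C9, so C9-S3 should lengthen ahead of C7-S3. The forecaster reasoned that triene conjugation should begin to form while the carbon-sulfur bonds were only partly broken, and it judged the transition state central. It concluded that no intermediate would form, so the path should run in one stage.

Along the path the atoms to watch are S3, C7 and C9. The level is B3LYP-D3(BJ)/def2-SVP in the gas phase and the energies are given in electronic energy, unless something else is named; a barrier is counted from the minimum at the reactant end of the path. Bond orders are Wiberg bond orders in the IAO basis. At 3% of the stretch of the path in which the bonds change the electronic energy at B3LYP-D3(BJ)/def2-SVP in the gas phase is 5.3 kcal/mol above the minimum at the reactant end of the path, with C7-S3 at 1.86 Å (bond order 0.70), C9-S3 at 1.95 Å (0.65).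

Where does the transition state lie? The transition state comes at 48% of the stretch of the path in which the bonds change. The blind forecast that the transition state would be central does not hold: judged by how far the bond changes have come at the transition state, 63% on average (under 40% early, over 60% late), the transition state is late; the per cent of the stretch says where it lies on the way, which is another measure.

How high is the saddle? On the same geometries, the climb comes out as a barrier of 37.4 kcal/mol in electronic energy above the minimum at the reactant end of the path at ωB97M-V/def2-TZVP//B3LYP-D3(BJ)/def2-SVP in the gas phase. The path's own profile has a barrier of 20.7 kcal/mol in electronic energy above the minimum at the reactant end of the path at B3LYP-D3(BJ)/def2-SVP in the gas phase. The blind forecast of 30.0 kcal/mol for the barrier in electronic energy above the minimum at the reactant end of the path at B3LYP-D3(BJ)/def2-SVP in the gas phase was 9.3 kcal/mol too high.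

Do C7-S3 and C9-S3 change together or one after the other? C7-S3 is half changed at 44% of the stretch of the path in which the bonds change, and C9-S3 is half changed at 37% of that stretch. The blind forecast that C9-S3 would change before C7-S3 along the path has the numbers leaning in its favour: they put C9-S3 ahead, though not by enough on every measure for a firm call. As for the shape of the profile, the forecast that the path would run in one stage does not hold: the path runs in two stages through a single transition state, with no minimum between them.

The last point to look at concerns C7-S3 and C9-S3 once more. At 50% of the stretch of the path in which the bonds change the electronic energy at B3LYP-D3(BJ)/def2-SVP in the gas phase is 20.5 kcal/mol above the minimum at the reactant end of the path, with C7-S3 at 2.29 Å (bond order 0.30), C9-S3 at 2.46 Å (0.21). At 50% of that stretch the path is not yet at its end: the energy there lies 9.7 kcal/mol above the minimum at the product end of the path. The calculation gives a 10.8 kcal/mol reaction energy in electronic energy between the minima at the two ends of the path at B3LYP-D3(BJ)/def2-SVP in the gas phase. Oxidised sulfur needs a larger basis than def2-SVP. For steps of this kind the more reliable ωB97M-V/def2-TZVP puts the reaction energy about 10 kcal/mol higher than B3LYP-D3(BJ)/def2-SVP does, which would make it about +21 kcal/mol for this step.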